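`CC(C)(C)[C:4]([CH:2]=[CH2:7])=[CH2:1].O=[N+]([O-])[CH:8]=[CH2:9]>>CC(C)(C)[C:4]1=[CH:2][CH2:7][CH2:9][C@@H:8]([N+](=O)[O-])[CH2:1]1`

`C[C:4]([CH:2]=[CH2:7])=[CH2:1].O=[N+]([O-])[CH:8]=[CH2:9]>>C[C:4]1=[CH:2][CH2:7][CH2:9][C@@H:8]([N+](=O)[O-])[CH2:1]1`

The two reactions drawn here belong to one class: read from left to right, each is a Diels-Alder reaction.

One thing differs between the two drawings: the tert-butyl member has a tert-butyl group on C4, and the methyl member has a methyl group there. The methyl member's diene is isoprene. Its four-carbon chain runs C1, C4, C2, C7, with double bonds at C4-C1 and C7-C2 and a single bond at C2-C4. The tert-butyl member's diene is the same chain with the tert-butyl group in that place. The partner in both reactions is nitroethylene: C8 carries the nitro group, C9 is the methylene end, and C9-C8 is the double bond.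

Two bonds form in each reaction, C7-C9 and C1-C8. No bond breaks as drawn. C4-C1, C7-C2 and C9-C8 each drop to a single bond, and C2-C4 rises to a double bond.

The changed group sits on C4, an inner carbon of the diene. C4 gains no new bond itself, but it is bonded directly to C1, which does.

Each product is a cyclohexene, a six-membered ring of C4, C2, C7, C9, C8 and C1. The changed group stays on C4, the nitro group stays on C8, and C1 lies between them.

Either member's barrier starts from the separated molecules; the geometries come from B3LYP-D3(BJ)/def2-SVP for both levels; the barriers are given in electronic energy, in the gas phase; two barriers that lie 1.0 kcal/mol or less apart count as too close to call.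

At M06-2X/def2-TZVP the barrier is 11.0 kcal/mol for the tert-butyl member and 13.6 kcal/mol for the methyl member; the gap is 2.6 kcal/mol, and the lower barrier is the tert-butyl member's.

At ωB97M-V/def2-TZVP one finds a barrier of 12.4 kcal/mol for the tert-butyl member and of 15.1 kcal/mol for the methyl member; the tert-butyl member's is the lower by 2.7 kcal/mol.

The barriers move by +1.4 kcal/mol for the tert-butyl member and by +1.5 kcal/mol for the methyl member between M06-2X/def2-TZVP and ωB97M-V/def2-TZVP: the gap (the methyl member's barrier less the tert-butyl member's) goes from +2.6 kcal/mol to +2.7 kcal/mol and so moves by 0.1 kcal/mol.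

With 3,577 pairs of 3,821 reactions of this class counted, a single barrier moves by a median of 0.8 kcal/mol, the gap of a pair by a median of 0.2 kcal/mol, signs left aside; eight of ten gaps stay within 0.3 kcal/mol; 1,957 of the pairs have a gap that is called at M06-2X/def2-TZVP: at ωB97M-V/def2-TZVP the order is kept in 1,832 of these, turned round in none and too close to call in 125; this pair is among those counted.

Should a further pair of this class come up, the estimate of the gap at ωB97M-V/def2-TZVP is the gap at M06-2X/def2-TZVP, to within 0.3 kcal/mol in eight cases of ten; a single barrier is another matter: its median move, 0.8 kcal/mol, is at least twice the gap's, 0.2 kcal/mol; none of these numbers says how accurate either level is.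

The gap of this pair moves by 0.1 kcal/mol, which lies within the 0.3 kcal/mol that covers eight cases of ten; and the order stands: the lower barrier is the tert-butyl member's at M06-2X/def2-TZVP and at ωB97M-V/def2-TZVP.

How often such an estimate holds was counted on some computed cases of the class; for further cases it may hold less often.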